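`C[SiH:9](C)[CH2:7][C:5](C1CC1)=[O:1]`

Which groups stand at the reacting atoms? Si9 carries two methyl groups and a hydrogen, C7 carries two hydrogens, and C5 carries a cyclopropyl group, as the drawing shows: `C[SiH:9](C)[CH2:7][C:5](C1CC1)=[O:1]>>C[SiH:9](C)[O:1][C:5](C1CC1)=[CH2:7]`.

The step drawn here, read from left to right, is a 1,3-shift of a silyl group from carbon to oxygen.

What is each molecule? On the left stands `C[SiH:9](C)[CH2:7][C:5](=[O:1])C1CC1`, a ketone: C5 is double-bonded to a terminal oxygen, O1, and single-bonded to C7, and C7 is the methylene between the carbonyl carbon and the silicon. On the right stands `[CH2:7]=[C:5]([O:1][SiH:9](C)C)C1CC1`, a silyl enol ether: O1 is bonded to both Si9 and C5, and C7 is a methylene end, double-bonded to C5.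

Which bonds change? On the product side Si9-O1 is a new bond, and Si9-C7 is lost. C7-C5 rises to a double bond, and C5-O1 drops to a single bond.

By reaction energy is meant the difference between the reactant and the product, each at its lowest located minimum; the geometries come from B3LYP-D3(BJ)/def2-SVP and stay the same at both levels; electronic energies in the gas phase are used throughout. The reaction energy of this step is -9.4 kcal/mol at M06-2X/def2-TZVP, -6.6 kcal/mol at ωB97M-V/def2-TZVP; the shift is +2.8 kcal/mol. Among the 203 steps counted for this class, the shift has a median of +2.9 kcal/mol, eight of ten from +2.5 kcal/mol to +3.4 kcal/mol; among those counted, this step lies inside that span. Given a further step of the class, add 2.9 kcal/mol to the value at M06-2X/def2-TZVP, and the result estimates its reaction energy at ωB97M-V/def2-TZVP, allowing 0.5 kcal/mol (how far the span above reaches from its median); the margin is on the shift between the two levels alone, not on how accurate either level is. This step by the rule: -9.4 kcal/mol plus 2.9 kcal/mol comes to -6.5 kcal/mol; at ωB97M-V/def2-TZVP the calculation gives -6.6 kcal/mol, 0.1 kcal/mol away, inside the margin.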